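The ring of atoms in which the bonds change has five members at the saddle point of `[CH:3]#[N+:6][O-:5].COC(=O)[C:8](Br)=[CH2:4]>>COC(=O)[C@:8]1(Br)[O:5][N:6]=[CH:3][CH2:4]1`: C3, N6 and O5 come from the nitrile oxide, C4 and C8 come from the alkene, and the ring runs C3, N6, O5, C8, C4 and back to C3. In this transition state the ester carbonyl group is s-cis to the reacting C4-C8 double bond. The nitrile oxide is a chain of three heavy atoms: C3 carries one hydrogen and is drawn with a triple bond to N6, N6 bears a formal positive charge, and O5, singly bonded to N6, bears a formal negative charge. Its two ends are C3 and O5. The alkene has two ends as well: C4 is a methylene end, and C8 carries a bromine atom and the methyl ester group. Two pairings of these ends are possible, and the product as drawn holds one of them: C3 is joined to C4, and O5 is joined to C8. So two new bonds form, C3-C4 and O5-C8. Atom by atom, the product reads as follows. C3 keeps its hydrogen, holds a double bond to N6 and has a new single bond to C4. C4 keeps both hydrogens and stands between C3 and C8. C8 ends with four single bonds, to bromine, the ester carbon, C4 and O5, and so becomes a stereocentre, drawn in one configuration. N6 and O5 carry no formal charge in the product, and O5 stands between N6 and C8. No atom leaves: the product holds every atom of the two reactants.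

No structure was relaxed in a solvent: each number there rests on single points at the gas-phase geometries and is set against the gas phase; energies are electronic, at B3LYP-D3(BJ)/def2-SVP, the barrier counted from the complex of the two partners; 0.5 kcal/mol or less counts as about the same. For this saddle point the calculation finds a barrier of 12.6 kcal/mol in the gas phase. Acetonitrile lowers the barrier by 0.3 kcal/mol in the conductor-like model and lowers it by 0.8 kcal/mol in SMD: the first counts as about the same as in the gas phase. Toluene lowers the barrier by 0.1 kcal/mol in the conductor-like model and lowers it by 0.4 kcal/mol in SMD: both count as about the same as in the gas phase. In the conductor-like model the barrier comes out about the same in acetonitrile and in toluene: 0.2 kcal/mol apart. By charge is meant the IAO charge. The labelled atoms are C3, N6 and O5 of the nitrile oxide and C4 and C8 of the alkene; at them C3-C4 and O5-C8 form, C3-N6 drops to a double bond and C4-C8 drops to a single bond. The labelled atoms bear 0.18 e less charge, whatever its sign, at the transition state than at the reactant end of the path. In every 100 steps computed alike whose labelled atoms bear over 0.10 e less charge, signs aside, at the transition state, acetonitrile in the conductor-like model lowers the barrier in 31, raises it in 34 and leaves it about the same in 35: this step belongs to the 35 with about the same barrier; in SMD acetonitrile lowers this step's barrier.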